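`[CH2:9]=[O+:5][O-:8].C[C:3](C1CC1)=[CH2:1]>>C[C:3]1(C2CC2)[CH2:9][O:5][O:8][CH2:1]1`

`[CH2:9]=[O+:5][O-:8].C[C:3](c1ccccc1)=[CH2:1]>>C[C:3]1(c2ccccc2)[CH2:9][O:5][O:8][CH2:1]1`

The pair shown is made of two reactions of a single class: from left to right as drawn, a 1,3-dipolar cycloaddition of a carbonyl oxide to an alkene each time.

The single change between the two reactions is the group on C3: a cyclopropyl group in the cyclopropyl member, a phenyl group in the phenyl member. On the left-hand side of each member stand two separate molecules. One is the carbonyl oxide, a chain that runs from the methylene carbon C9 through O5, which bears a positive formal charge, to the terminal O8, which bears a negative formal charge. The other is the alkene, whose methylene end C1 is double-bonded to C3, and C3 carries a methyl group and the varied group. On the right-hand side of each member stands one molecule, with a five-membered ring of three carbon atoms and two oxygen atoms. Two bonds form, in both members alike: C9-C3 and O8-C1. C9-O5 drops to a single bond, C3-C1 drops to a single bond, and the formal charges on O5 and O8 are gone. The varied group sits directly on C3, one of the atoms that gains a new bond: an alkene carbon on the left-hand side, a ring carbon on the right-hand side.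

The four reaction energies are computed at B3LYP-D3(BJ)/def2-SVP for the gas phase; neither kind of energy has structures of its own: structures and harmonic frequencies are those of B3LYP-D3(BJ)/def2-SVP; one definition serves both members: right-hand side less left-hand side, taken between the separate, relaxed molecules of the two sides; lower means more negative or less positive, and a lower member is named only where the two differ by more than 1.0 kcal/mol; free energy is meant at 298.15 K, with each molecule as an ideal gas at 1 atm; a product that is one molecule has less free motion than the two reactants had, and only the free energy counts that loss of entropy.

The cyclopropyl member has a reaction energy of -64.8 kcal/mol in electronic energy, the phenyl member one of -63.3 kcal/mol; the difference comes to 1.5 kcal/mol, and the lower value belongs to the cyclopropyl member.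

In free energy the cyclopropyl member shows a reaction energy of -46.2 kcal/mol, the phenyl member one of -44.6 kcal/mol: the cyclopropyl member is lower in reaction energy by 1.6 kcal/mol.

On paper, the phenyl member's reaction forwards and the cyclopropyl member's backwards add up to an exchange, whose energy is the phenyl member's reaction energy less the cyclopropyl member's.

From electronic energy to free energy, +18.6 kcal/mol is the shift of the cyclopropyl member's reaction energy and +18.7 kcal/mol that of the phenyl member's: the difference goes from +1.5 kcal/mol to +1.6 kcal/mol, a change of 0.1 kcal/mol.

For this class the count runs over 196 pairs, which draw on 175 reactions: a pair's difference changes by a median of 0.4 kcal/mol, against 17.9 kcal/mol for a reaction energy alone, both as sizes; in eight pairs out of ten the change is 0.8 kcal/mol or less; a lower member can be named in electronic energy in 136 pairs: in free energy the same member is lower in 121, the other in none, and the call is too close in 15; that count includes this pair.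

If the pair is a new one of this class, estimate the difference in free energy by the one in electronic energy; eight times out of ten the two lie within 0.8 kcal/mol; the lower member stays the lower in 121 of 136 pairs that can be ranked; the 0.4 kcal/mol of a difference compares with 17.9 kcal/mol for a reaction energy on its own: at least double; the accuracy of the harmonic treatment is not what these counts test.

In this pair the difference changes by 0.1 kcal/mol, within the rule's 0.8 kcal/mol; and the cyclopropyl member keeps the lower reaction energy from electronic energy to free energy.

How often such an estimate holds was counted on some computed cases of the class; for further cases it may hold less often.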